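`CC(=O)N1[CH2:9][CH:8]=[C:2]([Si](C)(C)C)[CH2:4]1>>CC(=O)n1[cH:9][cH:8][c:2]([Si](C)(C)C)[cH:4]1.[H][H]`

`CC(=O)N1[CH2:9][CH:8]=[C:2](C)[CH2:4]1>>CC(=O)n1[cH:9][cH:8][c:2](C)[cH:4]1.[H][H]`

Each of the two reactions drawn here, read from left to right, is a loss of dihydrogen from a five-membered ring (a 1,4-elimination across the ring).

What stays the same in both reactions is the skeleton: a five-membered ring of one nitrogen and four carbon atoms, with an acetyl group on the nitrogen. From the nitrogen the ring runs through C9, C8, C2 and C4 and back to the nitrogen; a double bond joins C8 and C2, and C9 and C4 are methylene carbons, each bound to the nitrogen. One hydrogen on each of these methylene carbons takes part: H9 on C9 and H4 on C4. In both members the bond H9-C9 breaks, the bond C4-H4 breaks, and H9-H4 forms. Within the ring, C8-C2 drops to a single bond, while C9-C8 and C2-C4 gain double-bond character. One group differs. The trimethylsilyl member carries a trimethylsilyl group on C2, bound through silicon; the methyl member carries a methyl group on that same atom. C2 holds no bond that breaks or forms as drawn, but it stands next to C4, which gives up H4, and two bonds from C9, through C8. The products are an acetylpyrrole that keeps its group on C2, and dihydrogen.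

At 1.0 kcal/mol or less a gap counts as too close to call; the barriers are given in electronic energy, in the gas phase; one set of geometries, from B3LYP-D3(BJ)/def2-SVP, serves both levels; the zero of both barriers is the reactant at its lowest located minimum. At B3LYP-D3(BJ)/def2-SVP the barrier is 57.1 kcal/mol for the trimethylsilyl member and 58.6 kcal/mol for the methyl member; the gap is 1.5 kcal/mol, and the lower barrier is the trimethylsilyl member's. At B3LYP-D3(BJ)/def2-TZVP, the trimethylsilyl member has a barrier of 57.9 kcal/mol and the methyl member one of 59.5 kcal/mol; between the two lies a gap of 1.6 kcal/mol, the trimethylsilyl member being the lower. Between B3LYP-D3(BJ)/def2-SVP and B3LYP-D3(BJ)/def2-TZVP the two barriers move by +0.8 kcal/mol (the trimethylsilyl member) and +0.9 kcal/mol (the methyl member); with its sign, as the methyl member's barrier less the trimethylsilyl member's, the gap reads +1.5 kcal/mol and then +1.6 kcal/mol: a move of 0.1 kcal/mol. Taking the counted pairs of the class together, 213 pairs of 178 reactions, the same change of level moves a barrier by 0.9 kcal/mol in the median and a pair's gap by 0.1 kcal/mol, sizes without sign; eight of ten gaps move by 0.2 kcal/mol or less; counted over the 60 pairs whose gap is called at B3LYP-D3(BJ)/def2-SVP: the same order at B3LYP-D3(BJ)/def2-TZVP in 56, the other order in none, too close to call in 4; this pair is one of those counted. For a further pair of this class, carry the gap over from B3LYP-D3(BJ)/def2-SVP to B3LYP-D3(BJ)/def2-TZVP unchanged and allow 0.2 kcal/mol, which covers eight cases of ten; the barriers themselves move at least twice as far: 0.9 kcal/mol in the median against 0.1 kcal/mol; what is counted is what the change of level does to a pair's gap, not the error of either level. The gap of this pair moves by 0.1 kcal/mol, which lies within the 0.2 kcal/mol that covers eight cases of ten; the order of the two holds, with the trimethylsilyl member the lower at B3LYP-D3(BJ)/def2-SVP as at B3LYP-D3(BJ)/def2-TZVP.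

How often such an estimate holds was counted on some computed cases of the class; for further cases it may hold less often.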